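`C[N+:1]([B-:5](Cl)(Cl)[CH2:7][CH:9]=[CH2:6])=[CH2:3]`

Both reactions start from the same framework. A boron atom, B5, bears two chlorine atoms and a three-carbon chain attached through C7, with a double bond between C9 and C6. B5 is also bonded to N1, and N1 has a double bond to the methylene end C3; in the drawing, B5 carries the formal negative charge and N1 the formal positive one. Drawn for the methyl member, the reaction is `C[N+:1]([B-:5](Cl)(Cl)[CH2:7][CH:9]=[CH2:6])=[CH2:3]>>C[N:1]([B:5](Cl)Cl)[CH2:3][CH2:6][CH:9]=[CH2:7]`. In both reactions C6-C3 forms and C7-B5 breaks, in the same step. C6-C9 drops to a single bond, C9-C7 rises to a double bond, and N1-C3 drops to a single bond. The reacting atoms C3, N1, B5, C7, C9 and C6 form a ring of six atoms.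

One group differs. The substituent on N1 is methyl in one reaction and tert-butyl in the other, whose reactant is `[CH2:6]=[CH:9][CH2:7][B-:5](Cl)(Cl)[N+:1](=[CH2:3])C(C)(C)C`. N1 is neither of the atoms joined by the new bond; it stands next to C3, where C6-C3 forms, and next to B5, where C7-B5 breaks. How high is the barrier in each member? Does the group on N1 reach the bond forming at C3, the bond breaking at B5, or both?

What follows is electronic energy at ωB97M-V/def2-TZVP on geometries from B3LYP-D3(BJ)/def2-SVP in the gas phase, with each barrier counted from the reactant at its lowest located minimum, wherever nothing else is named. Each member's transition state is a boat; the chair paths are not compared here. In this pair, going from the tert-butyl member to the methyl member lowers the barrier in electronic energy above the reactant at its lowest located minimum at ωB97M-V/def2-TZVP//B3LYP-D3(BJ)/def2-SVP in the gas phase by 4.5 kcal/mol, from 21.1 kcal/mol to 16.6 kcal/mol. The calculation also carries a second pair of barriers: the barrier in electronic energy above the reactant at its lowest located minimum at B3LYP-D3(BJ)/def2-SVP in the gas phase for the methyl member, 13.1 kcal/mol, is lower than that for the tert-butyl member, 16.1 kcal/mol.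

The transition states are best taken one bond at a time, and bond orders are Wiberg bond orders in the IAO basis, at B3LYP-D3(BJ)/def2-SVP. The new bond at C3 comes up for inspection: how long is C6-C3, and how far has it come? The two members are about the same in the C6-C3 distance and the share of its change in bond order that C6-C3 has made, all at the transition state. Then C7-B5, at the boron atom next to N1: what distance does it reach? C7-B5 at the transition state of the tert-butyl member, 1.98 Å, is longer than that bond at the transition state of the methyl member, 1.90 Å. As for its bond order, the share of its change in bond order that C7-B5 has made at the transition state of the methyl member, 36%, is smaller than that at the transition state of the tert-butyl member, 42%. Placed along the path, the transition state is central in both members.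

Where does the step end? The reaction energy in electronic energy between the reactant and the product, each at its lowest located minimum at ωB97M-V/def2-TZVP//B3LYP-D3(BJ)/def2-SVP in the gas phase for the methyl member, -22.0 kcal/mol, is lower than that for the tert-butyl member, -18.3 kcal/mol.

And the C7-B5 distance at the transition state, does it go along with the barrier?

In this pair the lower barrier in electronic energy above the reactant at its lowest located minimum at ωB97M-V/def2-TZVP//B3LYP-D3(BJ)/def2-SVP in the gas phase goes with the shorter C7-B5 distance at the transition state.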